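What could the forecaster see, and what not? It saw the structures, the list of bonds that change, the level and the medium, and it saw no number from the calculation. The step, as drawn, runs `C/[CH:7]=[CH:8]/[CH:5]=[CH:1]/C.c1coc(C[CH:4]=[O:9])c1>>C[C@H:7]1[CH:8]=[CH:5][C@@H:1](C)[O:9][C@H:4]1Cc1ccco1`. As drawn, from left to right, this step is a hetero-Diels-Alder reaction of a diene with a heterodienophile. Partner A is `C/[CH:7]=[CH:8]/[CH:5]=[CH:1]/C`, which bears C1, C5, C7 and C8, and partner B is `[O:9]=[CH:4]Cc1ccco1`, which bears C4 and O9. C7 and C1 each carry a methyl group, and C4 carries a methylene link to a furan ring. Reading the drawing, C7-C4 and C1-O9 form. C8-C5 rises to a double bond, while C7-C8, C5-C1 and C4-O9 each drop to a single bond. The ring so closed holds six atoms: C7, C8, C5, C1, O9 and C4. The drawing leaves open how high the saddle point would lie and how far any of these bonds would have come there.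

The forecaster reasoned that the aldehyde carried no activating group and that no acid stood by, so its carbonyl should be a modest electrophile. The two methyl groups should make the diene only mildly nucleophilic. With such a pair the forecaster expected a barrier above that of activated all-carbon partners. The forecaster expected C4 to reach toward C7 more strongly than O9 toward C1, so the carbon-oxygen distance should stay the longer of the two. From those distances the forecaster concluded that the transition state would be central.

What has to be known first is the height of the climb. Unless the sentence names something else, read every energy as electronic energy at M06-2X/def2-TZVP on geometries from B3LYP-D3(BJ)/def2-SVP in the gas phase and every barrier as measured from the separated molecules. The calculation arrives at a barrier that comes to 22.9 kcal/mol above the separated molecules, in electronic energy at M06-2X/def2-TZVP//B3LYP-D3(BJ)/def2-SVP in the gas phase. The blind forecast of 26.0 kcal/mol for the barrier in electronic energy above the separated molecules at M06-2X/def2-TZVP//B3LYP-D3(BJ)/def2-SVP in the gas phase lies 3.1 kcal/mol over the calculated value. What waits on the product side? The step ends with a reaction energy that comes to -28.8 kcal/mol between the separate, relaxed molecules of the two sides, in electronic energy at M06-2X/def2-TZVP//B3LYP-D3(BJ)/def2-SVP in the gas phase. Is there any resting point between the two ends? The path has a single stage.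

Next, a sceptic wants the frontier orbitals placed, one partner at a time. Partner A has the HOMO of partner A at -5.9 eV at B3LYP-D3(BJ)/def2-SVP and the LUMO of partner A at -0.6 eV at B3LYP-D3(BJ)/def2-SVP. Partner B has the HOMO of partner B at -6.3 eV at B3LYP-D3(BJ)/def2-SVP and the LUMO of partner B at -1.0 eV at B3LYP-D3(BJ)/def2-SVP. Which pairing of occupied and empty orbital lies closer? The gap from the HOMO of partner B to the LUMO of partner A at B3LYP-D3(BJ)/def2-SVP, 5.7 eV, is larger than the gap from the HOMO of partner A to the LUMO of partner B at B3LYP-D3(BJ)/def2-SVP, 4.9 eV. Does charge actually travel between the partners on the way up, and in which direction? The bond orders are of Wiberg's kind, in the IAO basis and the charges are IAO charges, at B3LYP-D3(BJ)/def2-SVP. Partner A has given up 0.24 e of charge at the transition state, and partner B has taken up 0.24 e of charge at the transition state.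

How long are the forming bonds at the saddle point? The optimised structure has a C7-C4 distance of 2.03 Å at the transition state. The forecast of 2.05 Å for C7-C4 is 0.02 Å longer than the calculated value and counts as a hit. At the oxygen end, the same structure has a C1-O9 distance of 2.03 Å. The forecast of 2.25 Å for C1-O9 is 0.22 Å longer than the calculated value. What are these distances to be held against? The product end of the path has a C7-C4 distance of 1.54 Å at the product end of the path and a C1-O9 distance of 1.42 Å.

Distances alone leave open how much bonding exists, so the bond orders come next. Along the diene chain, the transition state carries a bond order of 1.45 for C8-C5 at the transition state, with a bond order of 1.36 for C7-C8 and a bond order of 1.42 for C5-C1. The carbonyl bond has a bond order of 1.42 for C4-O9. And the two new bonds? The bond order of C7-C4 at the transition state, 0.47, is larger than that of C1-O9, 0.34. Set against the whole change from one end of the path to the other, C7-C4 stands at 48% of its change in bond order at the transition state, and C1-O9 stands at 36% of its change in bond order. On average the two forming bonds stand at 42% of their change in bond order. As to the place of the saddle point on the path, the blind forecast that the transition state would be central holds: the saddle point is central.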